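The question is how high the barrier of this step stands, and how that number moves with the kind of energy and the starting point of the count.

The reaction as drawn is `FC(F)(F)c1cccc([N:7]=[N+:9]=[N-:2])c1.C/[CH:6]=[CH:3]\C=O>>C[C@H:6]1[N:7](c2cccc(C(F)(F)F)c2)[N:9]=[N:2][C@H:3]1C=O`. N7 of the azide carries the aryl ring with its trifluoromethyl group in the meta position. C6 of the alkene carries a methyl group, and its neighbour C3 carries the aldehyde group. N7-C6 and N2-C3 form, which closes a ring of five atoms. C6-C3 drops to a single bond, and N7-N9 drops to a single bond as well. The step drawn here, read from left to right, is a 1,3-dipolar cycloaddition of an azide to an alkene.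

The forecaster reasoned that the aldehyde group would make the alkene poor in electrons. It thought that the trifluoromethyl group would lower the orbital energies of the azide somewhat. From this pairing one would expect no strong polarisation in either direction. The forecaster expected a barrier toward the top of the range for azide additions. The forecaster reasoned that two sigma bonds would replace one pi bond of the alkene and one of the azide. It reasoned that the aryl group would lose conjugation with the azide, and that the aldehyde would lose conjugation with the alkene. One would then expect a moderately exothermic reaction in electronic energy.

Unless something else is named, barriers are counted from the separated molecules and given in electronic energy, in the gas phase, at ωB97M-V/def2-TZVP//B3LYP-D3(BJ)/def2-SVP. The calculation gives a 16.4 kcal/mol barrier above the separated molecules, in electronic energy at ωB97M-V/def2-TZVP//B3LYP-D3(BJ)/def2-SVP in the gas phase. On this height, the blind forecast of 22.0 kcal/mol for the barrier in electronic energy above the separated molecules at ωB97M-V/def2-TZVP//B3LYP-D3(BJ)/def2-SVP in the gas phase lies 5.6 kcal/mol over the calculated value.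

Zero-point energy is the vibrational energy that a molecule keeps even in its lowest state. With this term the climb comes out as a 17.5 kcal/mol barrier above the separated molecules, in electronic energy with zero-point energy at ωB97M-V/def2-TZVP//B3LYP-D3(BJ)/def2-SVP in the gas phase. The enthalpy count yields a 17.0 kcal/mol barrier above the separated molecules, in enthalpy at ωB97M-V/def2-TZVP//B3LYP-D3(BJ)/def2-SVP in the gas phase. The harmonic treatment of free energy yields a 30.2 kcal/mol barrier above the separated molecules, in free energy (harmonic, 1 atm) at ωB97M-V/def2-TZVP//B3LYP-D3(BJ)/def2-SVP in the gas phase. The treatment of low modes comes next, with a 31.4 kcal/mol barrier above the separated molecules, in free energy (low modes after Grimme, 1 atm) at ωB97M-V/def2-TZVP//B3LYP-D3(BJ)/def2-SVP in the gas phase. The standard state comes last, and the harmonic treatment has a 28.3 kcal/mol barrier above the separated molecules, in free energy (harmonic, 1 M) at ωB97M-V/def2-TZVP//B3LYP-D3(BJ)/def2-SVP in the gas phase. The treatment of low modes has a 29.5 kcal/mol barrier above the separated molecules, in free energy (low modes after Grimme, 1 M) at ωB97M-V/def2-TZVP//B3LYP-D3(BJ)/def2-SVP in the gas phase.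

All of these count from the separated molecules. The other zero is the complex that the two partners form. From it the climb is a 22.6 kcal/mol barrier above the complex of the two partners, in electronic energy at ωB97M-V/def2-TZVP//B3LYP-D3(BJ)/def2-SVP in the gas phase. From that complex the free-energy count stands at a 24.3 kcal/mol barrier above the complex of the two partners, in free energy (low modes after Grimme, 1 M) at ωB97M-V/def2-TZVP//B3LYP-D3(BJ)/def2-SVP in the gas phase.

What remains is where the step leads. The step has a -22.1 kcal/mol reaction energy between the minima at the two ends of the path, in electronic energy at ωB97M-V/def2-TZVP//B3LYP-D3(BJ)/def2-SVP in the gas phase. The step shows a -15.2 kcal/mol reaction energy between the minima at the two ends of the path, in electronic energy at B3LYP-D3(BJ)/def2-SVP in the gas phase. The step also comes with a -28.4 kcal/mol reaction energy between the separate, relaxed molecules of the two sides, in electronic energy at ωB97M-V/def2-TZVP//B3LYP-D3(BJ)/def2-SVP in the gas phase. The blind forecast of -20.0 kcal/mol for the reaction energy in electronic energy between the separate, relaxed molecules of the two sides at ωB97M-V/def2-TZVP//B3LYP-D3(BJ)/def2-SVP in the gas phase lies 8.4 kcal/mol over the calculated value.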